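Start with the drawing, as you would at the board. Here are the two reactants, `O=[C:9]1[CH2:4][C@H:1](c2ccc(Br)cc2)[O:3]1` for the 4-bromophenyl member and `O=[C:9]1[CH2:4][C@H:1](c2ccc(C(F)(F)F)cc2)[O:3]1` for the 4-(trifluoromethyl)phenyl member. Each holds a four-membered ring with one oxygen in it and a carbonyl group. What sits on the reacting atoms? C1 carries the aryl ring and is bonded to O3 and C4, and C4 is a plain methylene that links C1 to the carbonyl carbon C9. Written out with labels, the reaction of the first member is `O=[C:9]1[CH2:4][C@H:1](c2ccc(Br)cc2)[O:3]1>>O=[C:9]=[O:3].Brc1ccc([CH:1]=[CH2:4])cc1`. Two bonds have to break, C4-C9 and C1-O3. C4-C1 rises to a double bond, O3-C9 rises to a double bond, and out come carbon dioxide and a styrene.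

What has been changed? One group, at the far end of the aryl ring: bromine in one member, trifluoromethyl in the other. Where does it sit? Further off, on no atom that gains or loses a bond and on no atom next to one.

What should so distant a group do to the barrier? The forecaster reasoned that C1 would carry positive character at the transition state and that the aryl ring would speak to that charge by conjugation. It thought that the trifluoromethyl group would withdraw electrons and give nothing back. The forecaster argued that bromine would withdraw too but that its lone pairs would give some electron density back to the ring. The forecaster expected the 4-bromophenyl member to have the lower barrier, and it guessed a size for the gap.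

Barriers are counted from the reactant at its lowest located minimum; unless something else is named they are given in electronic energy, in the gas phase, at ωB97M-V/def2-TZVP//B3LYP-D3(BJ)/def2-SVP. On the ordering of the two barriers, the blind forecast that the 4-bromophenyl member would have the lower barrier holds: the barrier in electronic energy above the reactant at its lowest located minimum at ωB97M-V/def2-TZVP//B3LYP-D3(BJ)/def2-SVP in the gas phase for the 4-(trifluoromethyl)phenyl member, 40.7 kcal/mol, is higher than that for the 4-bromophenyl member, 39.2 kcal/mol. The blind forecast of 1.5 kcal/mol for the gap by which the 4-bromophenyl member would lie below the other, both barriers taken in electronic energy above the reactant at its lowest located minimum at ωB97M-V/def2-TZVP//B3LYP-D3(BJ)/def2-SVP in the gas phase, came out exactly right, which counts as a hit. The barrier in electronic energy above the reactant at its lowest located minimum at ωB97M-V/def2-TZVP//B3LYP-D3(BJ)/def2-SVP in the gas phase of the 4-(trifluoromethyl)phenyl member lies 1.5 kcal/mol above that of the 4-bromophenyl member.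

Now look inside each transition state. The bond orders are of Wiberg's kind, in the IAO basis, at B3LYP-D3(BJ)/def2-SVP. The aryl ring stands on C1. The bond to ask about now is C1-O3, and then C4-C9. At the transition state of the 4-bromophenyl member, C4-C9 is less advanced than C1-O3, and at the transition state of the 4-(trifluoromethyl)phenyl member, C4-C9 is less advanced than C1-O3. How do the two members compare, bond by bond? The two members are about the same in the C4-C9 distance, the C1-O3 distance, the mean share of their change in bond order that the two breaking bonds have made and the synchronicity, all at the transition state. And where on the path does each saddle point stand? The transition state is central in both members.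

Where does the step end? The reaction energy in electronic energy between the separate, relaxed molecules of the two sides at ωB97M-V/def2-TZVP//B3LYP-D3(BJ)/def2-SVP in the gas phase for the 4-bromophenyl member, -10.0 kcal/mol, and that for the 4-(trifluoromethyl)phenyl member, -10.1 kcal/mol, are about the same.

For you to weigh how far the effect hangs on the method, the barrier in electronic energy above the reactant at its lowest located minimum at B3LYP-D3(BJ)/def2-SVP in the gas phase for the 4-(trifluoromethyl)phenyl member, 33.7 kcal/mol, is higher than that for the 4-bromophenyl member, 32.0 kcal/mol.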